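Which groups sit on the reacting atoms in `FC(F)(F)c1ccc([S@H+:7][SiH2-:8])cc1>>FC(F)(F)c1ccc([S:7][SiH3:8])cc1`? S7 holds a benzene ring through one ring carbon, the hydrogen H7 and the silicon atom Si8, while Si8 holds two hydrogens beside S7.

The step drawn here, read from left to right, is a shift of a hydrogen from sulfur to silicon in the Lewis adduct of a silylene with a single thiol molecule, the second half of the insertion into the S-H bond, computed in the gas phase.

What else stands on the ring, and where do the formal charges lie? A trifluoromethyl group sits on the ring carbon para to the one that bears S7. Each reacting atom has three bonds as drawn, with a formal plus charge on S7 and a formal minus charge on Si8. H7 sits on S7, the direct neighbour of Si8, so the hydrogen passes between two atoms already bonded to each other.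

Which bonds change? S7-H7 breaks and Si8-H7 forms in the same step, with H7 as the one atom that changes its partner.

What is new in the product? Si8 now bears three hydrogens, S7 has two bonds, one to the ring and one to Si8, and both formal charges are gone.

The geometries come from B3LYP-D3(BJ)/def2-SVP; the barriers, electronic energies in the gas phase, count from the reactant at its lowest located minimum. This step's barrier is 11.5 kcal/mol at B3LYP-D3(BJ)/def2-SVP and 13.0 kcal/mol at B3LYP-D3(BJ)/def2-TZVP: it moves by +1.5 kcal/mol. The moves of 141 steps computed alike in its class have the median +1.1 kcal/mol; between +0.3 kcal/mol and +1.5 kcal/mol fall eight of ten moves: this step lies at the upper edge of that span. The barrier at B3LYP-D3(BJ)/def2-TZVP of a next step computed alike is estimated by its barrier at B3LYP-D3(BJ)/def2-SVP with the class's median added, give or take 0.8 kcal/mol: no fewer than eight of ten counted steps lay within the allowance. By themselves this step's two barriers differ by 1.5 kcal/mol; the median puts the sum at 12.6 kcal/mol, a distance of 0.4 kcal/mol: within the allowance. This step is one of the 141 steps counted.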